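`C[CH:5](C)[CH2:3][N:9]([CH:4]=O)[NH2:6]`

On N9 of `C[CH:5](C)[CH2:3][N:9]([NH2:6])[CH:4]=O` sit three groups: a formyl group through C4, an amino group through N6 and an isobutyl group through C3. The step as drawn is `C[CH:5](C)[CH2:3][N:9]([CH:4]=O)[NH2:6]>>[H]/[N:6]=[N+:9](\[CH:4]=O)[CH2-:3].C[CH2:5]C`. A carbon-hydrogen bond forms, a carbon-carbon bond breaks, a hydrogen-nitrogen bond breaks and a nitrogen-nitrogen single bond becomes a double bond: this step and the other members of its class, steps that start from one molecule, taken from a public data set and computed anew, share this pattern of bonds. The class takes in which changing bonds share an atom and leaves out all else in a structure; in size the members go up to 10 non-hydrogen atoms. One molecule is the reactant and two molecules are the products, `[H]/[N:6]=[N+:9](/[CH2-:3])[CH:4]=O` and propane, `C[CH2:5]C`. In the reactant C3 is a methylene carbon between N9 and C5, C5 is a methine carbon with two methyl groups, and N6 bears two hydrogens, of which H6 is one. The N6-H6 bond breaks and the C5-H6 bond forms, placing H6 on C5. The C5-C3 bond breaks in the same step, which cuts the isobutyl group between C3 and C5: C5, its two methyl groups and H6 make up propane. The N9-N6 bond rises to a double bond. In the other product N6 bears one hydrogen, N9 a formal positive charge, and C3, a methylene end, a formal negative charge. At the saddle point H6, N6, N9, C3 and C5 form a ring of five atoms, and C4 lies outside it. One level throughout, B3LYP-D3(BJ)/def2-SVP, gas phase, geometries and harmonic frequencies included; in this class one molecule passes through the saddle point; each barrier is taken from the minimum at the reactant end of the path. At absolute zero the vibrations still hold energy, the zero-point energy; its change up to the saddle point corrects the electronic barrier. With zero-point energy the barrier of this step reads 78.5 kcal/mol, in electronic energy 84.2 kcal/mol: they differ by the correction, -5.7 kcal/mol. 51 steps of the class are counted: their median correction is -5.3 kcal/mol, and four of five run from -6.0 kcal/mol to -4.7 kcal/mol; this step's correction lies inside that range. Taking 5.3 kcal/mol off the electronic barrier of each of these steps gave the one with zero-point energy to within 0.7 kcal/mol in at least four cases in five: the margin to keep. Applied here the rule yields 78.9 kcal/mol, the calculation 78.5 kcal/mol; that leaves 0.4 kcal/mol, which is inside the margin. B3LYP-D3(BJ)/def2-SVP puts this step's electronic barrier too low: on the same geometries ωB97M-V/def2-TZVP gives 93.0 kcal/mol.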